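`CC(=O)[C:7]#[N+:5][O-:1].CC(=O)[C:2]#[CH:3]`

You are looking for two new bonds, C7-C2 and O1-C3, in this reaction: `CC(=O)[C:7]#[N+:5][O-:1].CC(=O)[C:2]#[CH:3]>>CC(=O)[c:7]1[n:5][o:1][cH:3][c:2]1C(C)=O`. As drawn, from left to right, this step is a 1,3-dipolar cycloaddition of a nitrile oxide to an alkyne.

What does each molecule bring? The nitrile oxide `CC(=O)[C:7]#[N+:5][O-:1]` brings three reacting atoms in a row. C7 carries an acetyl group and is joined by a triple bond to N5. N5 carries a formal plus charge and is joined by a single bond to O1, which carries a formal minus charge. The alkyne `[CH:3]#[C:2]C(C)=O` brings two reacting atoms, C2 and C3, joined by a triple bond. C2 carries the second acetyl group, and C3 carries the one hydrogen of the alkyne.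

Which atom pairs with which? As drawn, C7 bonds to C2, the alkyne carbon with the acetyl group, and O1 bonds to C3, the alkyne carbon with the hydrogen. So you have two bonds that form, each joining one molecule to the other.

And what breaks? In the drawing, no bond breaks. Write the new ring with alternating bonds, and you see that C7-N5 drops to a double bond and C2-C3 drops to a double bond. N5-O1 is drawn as a single bond on both sides of the arrow.

What is new in the product `CC(=O)[c:2]1[cH:3][o:1][n:5][c:7]1C(C)=O`? It is a five-membered ring closed through C7-C2 and O1-C3, with the two acetyl groups on the neighbouring ring atoms C7 and C2, the hydrogen on C3, and no formal charge on N5 or O1.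

In this class two molecules meet at the saddle point; level, geometries and harmonic frequencies: B3LYP-D3(BJ)/def2-SVP; ideal gases, 298.15 K, 1 atm each; barriers count from the separated molecules. From electronic to Gibbs free energy a barrier adds three changes: zero-point energy, thermal enthalpy, and entropy times minus the temperature. This reaction's barrier: 5.8 kcal/mol in electronic energy, 18.8 kcal/mol in free energy; the correction is +13.0 kcal/mol. Two molecules become one unit at the saddle point, so free motion turns into vibration: the entropy term alone comes to +12.8 kcal/mol. Four in five of 118 counted reactions of the class show a correction from +11.8 kcal/mol to +15.2 kcal/mol, median +13.4 kcal/mol; here it lies inside that range. Adding 13.4 kcal/mol to the electronic barrier of each of these reactions gave the one in free energy to within 1.8 kcal/mol in at least four cases in five: the margin to keep. For this reaction the sum is 19.2 kcal/mol, the computed barrier 18.8 kcal/mol: a gap of 0.4 kcal/mol, inside the margin.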